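`C/[N+:7]([O-:3])=[CH:8]/C1CC1.N#C/[CH:2]=[CH:4]/C#N`

Two bonds have to be made, C8-C2 and O3-C4, in the step `C/[N+:7]([O-:3])=[CH:8]/C1CC1.N#C/[CH:2]=[CH:4]/C#N>>C[N:7]1[O:3][C@H:4](C#N)[C@@H:2](C#N)[C@@H:8]1C1CC1`. No bond is lost outright in the drawing. C8-N7 drops to a single bond, and C2-C4 drops to a single bond. As drawn, from left to right, this step is a 1,3-dipolar cycloaddition of a nitrone to an alkene.

On the left, N7 carries a methyl group and a formal positive charge, O3 carries a formal negative charge, and C8 bears a cyclopropyl group and one hydrogen. In the second reactant, C2 and C4 each bear one cyano group. The labels pair C8 with C2 and O3 with C4. The product contains a five-membered ring made up of one nitrogen, one oxygen and three carbons. Its nitrogen keeps the methyl group, and each of its three carbons is a stereocentre.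

The saddle point and the minima on both sides were optimised at B3LYP-D3(BJ)/def2-SVP. Every other level discussed here is a single point on those structures. How high is the saddle point for this pairing of atoms? How far does that height differ from one level to the next? And how much of it depends on where the count starts? For the discussion that comes next, unless something else is named, an energy here is an electronic energy at B3LYP-D3(BJ)/def2-SVP in the gas phase and a barrier is counted from the separated molecules.

Consider the change of level ahead of any absolute height, taking one functional and then the next. Going from B3LYP-D3(BJ)/def2-SVP to PBE0-D3(BJ)/def2-TZVP//B3LYP-D3(BJ)/def2-SVP, in electronic energy in the gas phase, raises the barrier, counted from the separated molecules, by 2.1 kcal/mol. For the second single-point level, going from B3LYP-D3(BJ)/def2-SVP to ωB97M-V/def2-TZVP//B3LYP-D3(BJ)/def2-SVP, in electronic energy in the gas phase, raises the barrier, counted from the separated molecules, by 3.4 kcal/mol. As for the heights themselves, keeping the structures of the saddle point and of the minima on both sides as B3LYP-D3(BJ)/def2-SVP gave them, the barrier in electronic energy above the separated molecules in the gas phase is 0.5 kcal/mol at B3LYP-D3(BJ)/def2-SVP, 2.6 kcal/mol at PBE0-D3(BJ)/def2-TZVP and 3.9 kcal/mol at ωB97M-V/def2-TZVP.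

Now the two ends of the step, taken in the same order of levels. The step comes with a -23.6 kcal/mol reaction energy at B3LYP-D3(BJ)/def2-SVP in the gas phase, in electronic energy, between the separate, relaxed molecules of the two sides. Next in order stands a -26.3 kcal/mol reaction energy at PBE0-D3(BJ)/def2-TZVP//B3LYP-D3(BJ)/def2-SVP in the gas phase, in electronic energy, between the separate, relaxed molecules of the two sides. Last comes a -30.1 kcal/mol reaction energy at ωB97M-V/def2-TZVP//B3LYP-D3(BJ)/def2-SVP in the gas phase, in electronic energy, between the separate, relaxed molecules of the two sides.

That leaves the question of where the count starts. The path to the saddle point carries a barrier of 13.9 kcal/mol at B3LYP-D3(BJ)/def2-SVP in the gas phase, in electronic energy, above the complex of the two partners. Counted from the complex of the two partners the barrier in electronic energy at B3LYP-D3(BJ)/def2-SVP in the gas phase is 13.4 kcal/mol higher than counted from the separated molecules. The depth of the complex is no sharp number here: in a double-zeta basis close partners borrow each other's basis functions, and that lowers both the complex and the transition state by a few kcal/mol against the separated molecules.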